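`[H]/N=[C:3](\N)[O:1]O.C[CH:8]=[CH2:7]`

Read the bonds to be made and broken, by the labels C3, O1, C7 and C8, off this reaction: `[H]/N=[C:3](\N)[O:1]O.C[CH:8]=[CH2:7]>>[H]/N=[C:3](\N)[C@@H:8](C)[CH2:7][O:1]O`. A class here gathers steps in which the same bonds change; in this step a carbon-carbon bond forms, a carbon-oxygen bond forms, a carbon-oxygen bond breaks and a carbon-carbon double bond becomes a single bond; its fellow members are steps that start from two molecules, from a public data set, recomputed here. Of a structure only the changing bonds, and which of them have an atom in common, decide on membership; 10 non-hydrogen atoms is the largest member's size.

What are the two molecules? The one on the left is a small open chain built around C3. That carbon carries three groups: a nitrogen joined to it by a double bond and bearing one hydrogen, an amino group, and O1. O1 is bonded to a second oxygen, which bears a hydrogen, and you can call that unit a hydroperoxy group. The other molecule is propene. C8 is its inner alkene carbon and bears the methyl group and one hydrogen, while C7 is the methylene end with two hydrogens. Is anything charged? Neither molecule carries a formal charge as drawn.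

Which bonds change, then? C8-C3 forms and C7-O1 forms. C3-O1 breaks, and C8-C7 drops to a single bond. At the saddle point, C3, O1, C7 and C8 form a ring of four atoms.

And what is new in the product? C3 now bears C8 beside its two nitrogens. C8 is a stereocentre as drawn, with C3, C7, the methyl group and one hydrogen on it. C7 is a methylene carbon bearing the hydroperoxy group through O1.

Both barriers count from the separated molecules, at B3LYP-D3(BJ)/def2-SVP, with geometries and harmonic frequencies of that level, as ideal gases at 298.15 K and 1 atm each; in this class two molecules meet at the saddle point. The Gibbs free energy of activation is the electronic barrier plus the changes in zero-point energy and thermal enthalpy, plus the entropy term, which is minus the temperature times the change in entropy. This step's barrier goes from 56.4 kcal/mol in electronic energy to 68.8 kcal/mol in free energy: by +12.4 kcal/mol. At the saddle point the two partners travel and tumble as one body; the free motion that is lost shows in the entropy term, +12.8 kcal/mol by itself. In the 170 steps counted for this class the median correction is +12.6 kcal/mol, four in five from +9.8 kcal/mol to +14.2 kcal/mol; this step's correction lies inside that range. A margin of 2.8 kcal/mol around the electronic barrier plus 12.6 kcal/mol took in at least four in five of these steps: keep it for a further step. Here: 56.4 kcal/mol plus 12.6 kcal/mol makes 69.0 kcal/mol, against 68.8 kcal/mol computed: 0.2 kcal/mol apart, inside the margin.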